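`[CH2:4]1[N:5]([CH2:2]CNc2ccnc3cc(ccc23)Cl)[CH2:6][CH2:7][N:3]([CH2:1]1)C(=O)[C@H](C)N`

A: Next to the moving part sit two groups: an aminopropanoyl group on N3 and, on N5, an ethyl chain starting at C2 that leads through an amine to a chloroquinoline. Here is the molecule: `[CH2:4]1[N:5]([CH2:2]CNc2ccnc3cc(ccc23)Cl)[CH2:6][CH2:7][N:3]([CH2:1]1)C(=O)[C@H](C)N`

B: The moving part runs C7-C6-N5-C4-C1-N3, and a bond from N3 back to C7 closes the ring.

A: No bond forms or breaks: this is a piperazine ring moving out of its chair.

B: C2 on N5 is equatorial in the starting chair.

A: Behind the energies and structures stands OrbMol v2, a neural network potential.

B: The forecaster took a saturated carbocycle as the baseline and looked for features that lowered both the barrier and the end point. The acylated nitrogen N3 was taken as almost planar, its lone pair delocalised into the carbonyl, which left the ring already flattened there and the torsions about its bonds to C1 and C7 cheap to distort. The transition state, the forecaster reasoned, could place its eclipsing around that flattened region while the amide conjugation survived with little twisting. N5, a tertiary amine, seemed to help as well, with weaker torsional terms in its carbon-nitrogen bonds and a lone pair that had no substituent to eclipse. The chain on N5 was thought to cost only a little in the twist-boat, as the ethyl link could rotate away and the quinoline arm stayed remote, while the amino acid fragment simply followed along. An amine hydrogen reaching the N5 lone pair in either form was judged to have little net effect. The forecast settled on a barrier slightly below the carbocycle value and a twist-boat somewhat nearer the chair than in a carbocycle.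

A: Where did the ring go in the calculation?

B: A chair stands at the start and a twist-boat at the end. The total pucker of the ring reads 0.62 Å at the top, against 0.56 Å in the chair and 0.77 Å in the twist-boat.

A: And the nitrogens that carry the side groups?

B: The total of the bond angles around N3 is about 360° in the chair, 360° at the top and about 360° in the twist-boat. The angle sum at N5 is about 335° in the chair, 336° at the top and about 340° in the twist-boat.

A: What about the energies?

B: Numbers mean gas-phase electronic energy, counted from the starting minimum. The path climbs to a saddle point 5.4 kcal/mol above the start. The path was traced from one initial conformer.

A: For the barrier the forecast stood at 8.8 kcal/mol, 3.4 kcal/mol too high.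

B: The second minimum sits 2.4 kcal/mol above the first. That leaves 3.0 kcal/mol for the reverse step.

A: On the end minus the start the forecaster named 4.6 kcal/mol, which is 2.2 kcal/mol too high. What stands behind these numbers?

B: The potential stands in for ωB97M-V in def2-TZVPD.

A: And the path past the twist-boat?

B: The inverted chair lies beyond this step and was not calculated.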